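`O=[C:3]([N:2]=[N+:6]=[N-:1])[C:7]1(c2ccc(Cl)cc2)CCC1`

One bond has to be made, C7-N2, and two have to be broken, C7-C3 and N2-N6, in the reaction `O=[C:3]([N:2]=[N+:6]=[N-:1])[C:7]1(c2ccc(Cl)cc2)CCC1>>[N:1]#[N:6].O=[C:3]=[N:2][C:7]1(c2ccc(Cl)cc2)CCC1`. The step drawn here, read from left to right, is a Curtius rearrangement.

On the left stands one molecule, a carbonyl azide. C3 carries the carbonyl oxygen, a single bond to N2 and a single bond to C7. From N2 runs the azide chain of N2, N6 and N1, drawn with two double bonds, with a formal plus charge on N6 and a formal minus charge on N1. These two charges cancel, and the molecule has no overall charge. C7 belongs to a four-membered ring of carbon atoms, made up of C7 and three methylene groups. Besides C3 and its two ring neighbours, C7 carries a para-chlorophenyl group, and it bears no hydrogen.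

On the right stand two molecules, both drawn without formal charges. One is dinitrogen, made of N1 and N6 alone. N6-N1, a double bond in the azide, is a triple bond here. The other is an isocyanate, and it holds every remaining atom of the azide. In it, C3 has just two neighbours, the oxygen and N2, each joined by a double bond. C3-N2 rises to a double bond. N2 has lost N6 and has C7 as its second neighbour, through the new single bond C7-N2. C7 has lost C3, and nitrogen is now its fourth neighbour.

All energies are electronic energies in the gas phase; each reaction energy is taken between the separate, relaxed molecules of the two sides; both levels are run on one set of geometries, from B3LYP-D3(BJ)/def2-SVP. This step's reaction energy reads -47.2 kcal/mol at B3LYP/def2-SVP and -43.4 kcal/mol at B3LYP-D3(BJ)/def2-SVP, a shift of +3.8 kcal/mol. For this class (224 counted steps), the median shift is +3.2 kcal/mol and eight of ten fall between +2.4 kcal/mol and +3.8 kcal/mol; this step is among those counted and lies at the upper end of that span. Given a further step of the class, its reaction energy at B3LYP/def2-SVP plus 3.2 kcal/mol stands for the one at B3LYP-D3(BJ)/def2-SVP, allowing 0.8 kcal/mol, as far as that span reaches from the median; what the margin covers is the shift's spread among the counted steps, not the error of either level. For this step the rule yields -47.2 kcal/mol plus 3.2 kcal/mol, that is -44.0 kcal/mol; the value computed at B3LYP-D3(BJ)/def2-SVP is -43.4 kcal/mol; the two values lie 0.6 kcal/mol apart, inside the margin. For steps of this kind the more reliable ωB97M-V/def2-TZVP puts the reaction energy about 9 kcal/mol lower than B3LYP-D3(BJ)/def2-SVP does, which would make it about -52 kcal/mol for this step.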